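In the reaction `C[N+:1](=[CH2:9])[CH2-:6].CO/[CH:4]=[CH:8]/C>>CO[C@@H:4]1[CH2:6][N:1](C)[CH2:9][C@H:8]1C`, the azomethine ylide `C[N+:1](=[CH2:9])[CH2-:6]` meets the alkene `CO/[CH:4]=[CH:8]/C`; this is the hydrogen member. The ylide has a central nitrogen, N1, that carries a methyl group, and two carbon ends, C6 and C9, each bearing two hydrogens. The alkene carries a methoxy group on C4 and a methyl group on C8. Two bonds form, C9-C8 and C6-C4, and they close a ring of five atoms, N1, C6, C4, C8 and C9, in the product `CO[C@@H:4]1[CH2:6][N:1](C)[CH2:9][C@H:8]1C`. In the ethyl member, the ylide `CC/[CH:9]=[N+:1](\C)[CH2-:6]` has an ethyl group in place of one hydrogen on C9, and the alkene stays as it was. The varied group stands on an atom that gains a bond, and the partner of that atom is C8, the alkene carbon with the methyl group.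

The forecaster reasoned that the ethyl group on C9 would come into direct contact with the methyl group on C8 across the forming bond. It argued that the ethyl group would add electron density to the ylide. That extra density should slightly hurt, as the alkene was expected to donate into the ylide. The forecaster concluded that the hydrogen member would have the lower barrier and that the ethyl member would lie above it by the amount of an added alkyl group at such a bond.

Here the level is ωB97M-V/def2-TZVP//B3LYP-D3(BJ)/def2-SVP in the gas phase, energies are told in electronic energy and a barrier is measured from the separated molecules, save where something else is named. The members are compared by their endo transition states, and the exo ones are left out. Endo and exo go by the alkene's methyl group here, and not by its ether group. The blind forecast that the hydrogen member would have the lower barrier does not hold: the barrier in electronic energy above the separated molecules at ωB97M-V/def2-TZVP//B3LYP-D3(BJ)/def2-SVP in the gas phase for the hydrogen member, 4.0 kcal/mol, is higher than that for the ethyl member, 0.8 kcal/mol. The blind forecast of 2.0 kcal/mol for the gap by which the hydrogen member would lie below the other, both barriers taken in electronic energy above the separated molecules at ωB97M-V/def2-TZVP//B3LYP-D3(BJ)/def2-SVP in the gas phase, came out 5.2 kcal/mol too large. In the calculation, the barrier in electronic energy above the separated molecules at ωB97M-V/def2-TZVP//B3LYP-D3(BJ)/def2-SVP in the gas phase of the ethyl member lies 3.2 kcal/mol below that of the hydrogen member.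

The transition states come next. The varied group stands on C9. The bond to ask about now is C9-C8, which closes at that carbon. C9-C8 at the transition state of the hydrogen member, 2.36 Å, is shorter than that bond at the transition state of the ethyl member, 2.41 Å. The other new bond, C6-C4, lies at the other end of the ylide. Bond orders are Wiberg bond orders in the IAO basis, at B3LYP-D3(BJ)/def2-SVP. The two members are about the same in the C6-C4 distance, the share of its change in bond order that C9-C8 has made and the share of its change in bond order that C6-C4 has made, all at the transition state. C6-C4 at the transition state of the hydrogen member, 2.54 Å, is longer than C9-C8, 2.36 Å, and at the transition state of the hydrogen member, C9-C8 and C6-C4 are about equally far along. C6-C4 at the transition state of the ethyl member, 2.53 Å, is longer than C9-C8, 2.41 Å, and C9-C8 and C6-C4 are about equally far along at the transition state of the ethyl member. For the place of the saddle point on the path, the transition state is early in both members.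

The hydrogen member ends at `CO[C@@H]1CN(C)C[C@H]1C` and the ethyl member at `CC[C@@H]1[C@H](C)[C@@H](OC)CN1C`. The reaction energy in electronic energy between the separate, relaxed molecules of the two sides at ωB97M-V/def2-TZVP//B3LYP-D3(BJ)/def2-SVP in the gas phase for the hydrogen member, -70.5 kcal/mol, is higher than that for the ethyl member, -75.1 kcal/mol. One further comparison stays with the level that supplied the geometries: the barrier in electronic energy above the separated molecules at B3LYP-D3(BJ)/def2-SVP in the gas phase for the ethyl member, -1.5 kcal/mol, is lower than that for the hydrogen member, 0.8 kcal/mol.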